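Read the drawing from the groups around the sulfur: `O=[S:8]1(=O)[CH2:2][CH:3]=[CH:5][C@@H:9]1c1cccc(Cl)c1>>O=[S:8]=O.Clc1cccc(/[CH:9]=[CH:5]/[CH:3]=[CH2:2])c1`. The step drawn here, read from left to right, is a cheletropic loss of sulfur dioxide from a 3-sulfolene to a diene.

On the left stands the five-membered ring `O=[S:8]1(=O)[CH2:2][CH:3]=[CH:5][C@@H:9]1c1cccc(Cl)c1`, made of S8, C2, C3, C5 and C9. S8 carries two oxygens, each doubly bonded, and has ring bonds to two carbons. C2 is a plain methylene next to the sulfur. C9, on the other side of the sulfur, carries one hydrogen and a phenyl ring with chlorine meta to the point of attachment, and it is a stereocentre with its configuration drawn. C3 and C5 are the two ring carbons joined by the double bond, each with one hydrogen. On the right stand two separate molecules: sulfur dioxide, `O=[S:8]=O`, and the aryl diene `[CH2:2]=[CH:3]/[CH:5]=[CH:9]/c1cccc(Cl)c1`. C2-S8 breaks and C9-S8 breaks, which leaves S8 with its two oxygens and no carbon. C2-C3 rises to a double bond, C5-C9 rises to a double bond, and C3-C5 drops to a single bond. The product side has no bond between atoms that were unbonded in the ring. C2 ends as a terminal methylene. C9 is now a double-bond carbon with the aryl ring on it, drawn trans to C3 across C5-C9, and the stereocentre is gone.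

One set of geometries, optimised at B3LYP-D3(BJ)/def2-SVP, serves both levels; the comparison is of electronic energies in the gas phase; by reaction energy is meant the difference between the separate, relaxed molecules of the two sides. This step's reaction energy reads 3.4 kcal/mol at B3LYP-D3(BJ)/def2-SVP and 13.5 kcal/mol at ωB97M-V/def2-TZVP; the shift is +10.1 kcal/mol. In this class, with 493 steps counted, the same change of level shifts the reaction energy by +8.8 kcal/mol in the median, by +7.6 kcal/mol to +10.1 kcal/mol in eight of ten; this step, one of those counted, lies at the upper end of that span. For a further step of this class, add 8.8 kcal/mol to the value at B3LYP-D3(BJ)/def2-SVP, and the result estimates its reaction energy at ωB97M-V/def2-TZVP, give or take 1.3 kcal/mol, as far as that span reaches from the median; that margin is on the change of level alone. On this step: 3.4 kcal/mol plus 8.8 kcal/mol gives 12.2 kcal/mol, against 13.5 kcal/mol at ωB97M-V/def2-TZVP; the difference, 1.3 kcal/mol, is inside the margin.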